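`CCO[C:8]1=[C:10](F)[C:3](=[O:5])[C:2](=[O:7])[O:6]1`

Two bonds have to break, O6-C2 and C2-C3, and none between separate atoms has to be made. The reaction as drawn is `CCO[C:8]1=[C:10](F)[C:3](=[O:5])[C:2](=[O:7])[O:6]1>>CCO[C:8]([C:10](F)=[C:3]=[O:5])=[O:6].[C-:2]#[O+:7]`. The step drawn here, read from left to right, is a loss of carbon monoxide from a furan-2,3-dione to an alpha-oxoketene. The reactant `CCO[C:8]1=[C:10](F)[C:3](=[O:5])[C:2](=[O:7])[O:6]1` contains a five-membered ring. Its ring atoms run O6, C2, C3, C10, C8 and back to O6. C2 carries O7 and C3 carries O5, each as a carbonyl oxygen; C10 carries the fluorine; C8 carries the ethoxy group and is double-bonded to C10. Breaking O6-C2 and C2-C3 removes C2 with O7 from the ring, and these two atoms leave as carbon monoxide, `[C-:2]#[O+:7]`. The fragment with C2 and O7 carries no other atom. What stays behind is the chain `CCO[C:8](=[O:6])[C:10](F)=[C:3]=[O:5]`, with C10 joined to both C8 and C3. In this drawing O6-C8 rises to a double bond, C10-C8 drops to a single bond and C3-C10 rises to a double bond; in the carbon monoxide, C2-O7 rises to a triple bond. O6 stays on C8 in the drawing, and O5 stays on C3. The fluorine stays on C10 and the ethoxy group on C8 on both sides of the arrow. C8 then belongs to the ester group, and C3 stands between C10 and O5 in the ketene unit.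

Throughout, unless something else is named, barriers are counted from the minimum at the reactant end of the path and given in electronic energy, in the gas phase, at B3LYP-D3(BJ)/def2-SVP. The bond orders are of Wiberg's kind, in the IAO basis. The atoms to look at along the path are C2 and its two ring neighbours, O6 and C3. 3% into the stretch of the path in which the bonds change, the electronic energy at B3LYP-D3(BJ)/def2-SVP in the gas phase stands at 4.7 kcal/mol above the minimum at the reactant end of the path; O6-C2 is 1.53 Å long (bond order 0.77), C2-C3 is 1.57 Å long (0.86). Where does the transition state lie? The transition state is reached at 55% of the stretch of the path in which the bonds change. How high does it stand? The climb comes out as a 21.2 kcal/mol barrier at B3LYP-D3(BJ)/def2-SVP in the gas phase, in electronic energy, above the minimum at the reactant end of the path. Beside it stands a 19.7 kcal/mol barrier at ωB97M-V/def2-TZVP//B3LYP-D3(BJ)/def2-SVP in the gas phase, in electronic energy, above the minimum at the reactant end of the path. How far have the two breaking bonds changed at that point? At the transition state the two breaking bonds stand, on average, at 71% of their change in bond order; under 40% counts as early and over 60% as late, so it is late; the per cent of the stretch measures something else, the place on the way. Do O6-C2 and C2-C3 change in one motion, or one after the other? Along the path C2-C3 lags behind O6-C2. The path has a single stage. At what point of the stretch is each breaking bond half changed? O6-C2 is half changed at 19% of the stretch of the path in which the bonds change, and C2-C3 is half changed at 49% of that stretch. Which of the two has come further at the transition state? At the transition state, C2-C3 is less advanced than O6-C2. Next in view are the distances from C2 to O6 and C3. 74% into the stretch of the path in which the bonds change, the electronic energy at B3LYP-D3(BJ)/def2-SVP in the gas phase stands at 20.2 kcal/mol above the minimum at the reactant end of the path; O6-C2 is 2.36 Å long (bond order 0.10), C2-C3 is 2.36 Å long (0.16). The path goes on beyond the point at 74% of that stretch: the energy there is still 7.0 kcal/mol above the minimum at the product end of the path. The step comes with a 13.2 kcal/mol reaction energy at B3LYP-D3(BJ)/def2-SVP in the gas phase, in electronic energy, between the minima at the two ends of the path.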